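The question is which bonds change in the step `C=[CH:4][N:3](C)[CH2:1][NH:8]O>>C[N:3]=[CH2:1].C=[CH:4][NH:8]O`, and what barrier it has in two kinds of calculation. What changes in this step is this: a carbon-nitrogen bond forms, two carbon-nitrogen bonds break and a carbon-nitrogen single bond becomes a double bond; the class of this step holds steps that start from one molecule, taken from a public data set and computed anew, that share one pattern of such changes with it. Of a structure only the changing bonds, and which of them have an atom in common, decide on membership; 10 non-hydrogen atoms is the largest member's size. The reactant `C=[CH:4][N:3](C)[CH2:1][NH:8]O` is a tertiary amine. N3 carries three carbon groups: a methyl group, a vinyl group attached through C4, and the methylene carbon C1. C1 bears two hydrogens and links N3 to N8. N8 bears one hydrogen and a hydroxy group. C4 bears one hydrogen and is double-bonded to a terminal methylene carbon, which stands next to the reacting atoms and outside their set. The reacting atoms are C1, N3, C4 and N8, joined in the reactant as the open chain C4, N3, C1, N8. N8-C4 forms, between the nitrogen that bears the hydroxy group and the inner vinyl carbon. N3-C4 breaks and C1-N8 breaks. C1-N3 rises to a double bond. At the saddle point the reacting atoms form a ring of four atoms. The products are the imine `[CH2:1]=[N:3]C`, with N3 now bearing the methyl group and doubly bonded to C1, and the hydroxylamine `C=[CH:4][NH:8]O`, with N8 now bearing the vinyl group. On geometries from B3LYP-D3(BJ)/def2-SVP throughout: electronic energies in the gas phase, with barriers from the minimum at the reactant end of the path. From B3LYP/def2-SVP to B3LYP-D3(BJ)/def2-SVP this step's barrier goes from 74.7 kcal/mol to 74.3 kcal/mol: by -0.4 kcal/mol. Its class, 162 steps computed alike, has a median of -0.7 kcal/mol for that change, with eight of ten from -1.6 kcal/mol to +0.2 kcal/mol: this step lies inside that span. The class's median move, -0.7 kcal/mol, is smaller than the allowance, so it is the allowance that counts; for a next step of this class computed alike, add the class's median to its barrier at B3LYP/def2-SVP and allow 0.9 kcal/mol either way for the barrier at B3LYP-D3(BJ)/def2-SVP: in the class itself that held for eight of ten or more of the steps. Left as it stands, this step's 74.7 kcal/mol at B3LYP/def2-SVP lies 0.4 kcal/mol from its barrier at B3LYP-D3(BJ)/def2-SVP; the sum with the median, 74.0 kcal/mol, is 0.3 kcal/mol off, within the allowance. This step belongs to the 162 steps counted.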